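This case begins with what a forecaster had in hand before any calculation was consulted: the drawn structures, the bonds that change, the level of theory and the medium. Every number of the calculation stayed out of view, so the forecaster could read the connectivity and the formal charges but could see no energy, length or bond order.

The reaction as drawn is `COC(=O)[N-:2][N+:5](C)=[CH2:9].Brc1ccc([C:7]#[CH:4])cc1>>COC(=O)[N:2]1[N:5](C)[CH2:9][C:7](c2ccc(Br)cc2)=[CH:4]1`. As drawn, from left to right, this step is a 1,3-dipolar cycloaddition of an azomethine imine to an alkyne. Partner A is `[CH2:9]=[N+:5](C)[N-:2]C(=O)OC`, which bears N2, N5 and C9, and partner B is `[CH:4]#[C:7]c1ccc(Br)cc1`, which bears C4 and C7.

The drawing itself settles a good deal. In partner A, N2 carries a formal negative charge and the ester group, while N5 carries a formal positive charge and a methyl group and is double-bonded to the methylene carbon C9. In partner B, C7 carries the bromophenyl ring and is triple-bonded to the terminal carbon C4. The new bonds C9-C7 and N2-C4 form, C9-N5 drops to a single bond, and the triple bond C7-C4 becomes a double bond. The product contains a five-membered ring with two adjacent nitrogens.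

The forecaster pictured N2 as the nucleophilic end of the dipole and C4 as the carbon open to its attack. It expected C9-C7 to be held back by contact between the methylene carbon and the aryl ring. It reasoned that the aryl ring would stabilize carbanion-like character at C7 and that this too would restrain C9-C7. From these structures one would expect N2-C4 to be somewhat shorter than C9-C7 at the saddle point, with both forming bonds still long. On the energy, the forecaster argued that bending the linear alkyne and giving up the conjugation of the dipole with the ester group would both cost energy. The ester group was thought to temper the nucleophilicity of N2. The forecaster reasoned that forming two sigma bonds at once would keep the barrier in check. It also reasoned that two strong sigma bonds gained for one alkyne pi bond and a weak dipole pi system should make the step strongly exothermic. With so much energy released, the transition state should sit on the early side.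

The calculation takes up these questions one at a time, beginning with the geometry. The optimised transition state has a C9-C7 distance of 2.38 Å at the transition state. On this distance, the forecast of 2.35 Å for C9-C7 proved 0.03 Å too short, which counts as a hit. At the nitrogen end, the same structure has an N2-C4 distance of 2.12 Å. The forecast of 2.25 Å for N2-C4 proved 0.13 Å too long, which counts as a hit. The closed ring carries a C9-C7 distance of 1.52 Å at the product end of the path and an N2-C4 distance of 1.39 Å.

The energy of the step comes next, and energies are given in electronic energy at ωB97M-V/def2-TZVP//B3LYP-D3(BJ)/def2-SVP in the gas phase and a barrier is counted from the complex of the two partners, unless something else is named. For the step as a whole the calculation gives a reaction energy of -61.6 kcal/mol at ωB97M-V/def2-TZVP//B3LYP-D3(BJ)/def2-SVP in the gas phase, in electronic energy, between the minima at the two ends of the path. On the cost of reshaping the two partners, the electronic distortion energy of partner A at B3LYP-D3(BJ)/def2-SVP in the gas phase, 7.8 kcal/mol, and that of partner B, 7.6 kcal/mol, are about the same. Against that cost stands an electronic interaction energy of -13.7 kcal/mol between the two distorted partners at the transition state at B3LYP-D3(BJ)/def2-SVP in the gas phase. The climb comes out as a 12.3 kcal/mol barrier at ωB97M-V/def2-TZVP//B3LYP-D3(BJ)/def2-SVP in the gas phase, in electronic energy, above the complex of the two partners. The blind forecast of 15.0 kcal/mol for the barrier in electronic energy above the complex of the two partners at ωB97M-V/def2-TZVP//B3LYP-D3(BJ)/def2-SVP in the gas phase proved 2.7 kcal/mol too high.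

The frontier orbitals of the two partners can be set side by side. Partner A offers the HOMO of partner A at -6.0 eV at B3LYP-D3(BJ)/def2-SVP and the LUMO of partner A at -1.6 eV at B3LYP-D3(BJ)/def2-SVP. Partner B offers the HOMO of partner B at -6.5 eV at B3LYP-D3(BJ)/def2-SVP and the LUMO of partner B at -1.4 eV at B3LYP-D3(BJ)/def2-SVP. Across the pair, the calculation has a gap of 4.7 eV from the HOMO of partner A to the LUMO of partner B at B3LYP-D3(BJ)/def2-SVP and a gap of 4.9 eV from the HOMO of partner B to the LUMO of partner A at B3LYP-D3(BJ)/def2-SVP.

What remains is how far the electrons and the bonds have moved at the saddle point. Charges are IAO charges and bond orders are Wiberg bond orders in the IAO basis, at B3LYP-D3(BJ)/def2-SVP. Between the partners, partner A has given up 0.10 e of charge at the transition state, and partner B has taken up 0.10 e of charge at the transition state. The two forming bonds show a bond order of 0.24 for C9-C7 at the transition state and a bond order of 0.32 for N2-C4. The two bonds of the old multiple linkages show a bond order of 1.47 for C9-N5 and a bond order of 2.48 for C7-C4. In terms of progress, C9-C7 has covered 24% of the way to its product bond order, and N2-C4 has covered 28% of the way to its product bond order. At the transition state, N2-C4 and C9-C7 are about equally far along. Followed over the entire path, along the path N2-C4 and C9-C7 change together, and along the path the bonds change in one stage. Averaged over the pair, the calculation reports that the two forming bonds have made 26% of their change in bond order on average at the transition state. As to where the transition state stands on the path, the blind forecast that the transition state would be early holds: the saddle point is early.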